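Working from `COC[C@H]1C[C@H:4]2[CH:2]=[CH:7][C@@H:3]1[C:8](=O)[O:6]2>>O=[C:8]=[O:6].COC[C@H]1C[CH:4]=[CH:2][CH:7]=[CH:3]1`: C3-C8 and C4-O6 have to break, while C3-C7, C2-C4 and O6-C8 each rise to a double bond and C7-C2 drops to a single bond. As drawn, from left to right, this step is a retro-Diels-Alder loss of carbon dioxide from the bicyclic adduct of a 2-pyrone and an alkene.

The reactant, `COC[C@H]1C[C@H:4]2[CH:2]=[CH:7][C@@H:3]1[C:8](=O)[O:6]2`, is a bridged lactone. Its six-membered carbocycle runs C3, C7, C2, C4, then a methylene carbon, then a ring carbon carrying the methoxymethyl group, which closes back onto C3. C7 and C2 are the two alkene carbons here. C8 is bonded to C3 and carries the carbonyl oxygen, and O6 links C8 to C4, giving a two-atom ester bridge across the carbocycle. C3 has one hydrogen, and its neighbours are C7, C8 and the carbon with the methoxymethyl group. C4 also has one hydrogen, and its neighbours are C2, O6 and the methylene carbon. Both are stereocentres as drawn.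

The product side is two separate molecules. `O=[C:8]=[O:6]` is carbon dioxide, built from C8, O6 and the carbonyl oxygen. `COC[C@@H]1[CH:3]=[CH:7][CH:2]=[CH:4]C1` is a cyclohexadiene whose four alkene carbons are C4, C2, C7 and C3, in that order along the ring.

Reaction energies are differences between the separate, relaxed molecules of the two sides; electronic energies in the gas phase are used throughout; only the level of the energy changes: the geometries are those of B3LYP-D3(BJ)/def2-SVP. The reaction energy of this step is -3.6 kcal/mol at B3LYP-D3(BJ)/def2-SVP, -10.3 kcal/mol at B3LYP-D3(BJ)/def2-TZVP: a shift of -6.7 kcal/mol. Within the class, over 384 counted steps, shifts run from -7.5 kcal/mol to -6.2 kcal/mol in eight cases of ten, with a median of -6.7 kcal/mol; this step, one of those counted, lies inside that span. On a further step of the class, the estimate of the reaction energy at B3LYP-D3(BJ)/def2-TZVP is the value at B3LYP-D3(BJ)/def2-SVP less 6.7 kcal/mol, allowing 0.8 kcal/mol (how far the span above reaches from its median); the margin tells how well the one level can stand in for the other in this class, not how accurate either is. Worked on this step, -3.6 kcal/mol less 6.7 kcal/mol makes -10.3 kcal/mol: the value at B3LYP-D3(BJ)/def2-TZVP, to the tenth.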